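Look at what is drawn before anything else. One partner is the carbene `C[O:8][C:6]Cl`: C6 carries a chlorine and the oxygen O8, and O8 carries a methyl group. C6 has only those two neighbours. The other partner is the hydrosilane `CC(C)C[SiH:3](C)C`: Si3 carries two methyl groups, an isobutyl group and the hydrogen H3. There is one hydrogen on silicon, and that is the hydrogen that moves. On the right of the arrow stands `CC(C)C[Si:3](C)(C)[C@@H:6](Cl)[O:8]C`, where C6 holds four different groups: the chlorine, O8, Si3 and the former H3.

As drawn, from left to right, this step is an insertion of a singlet carbene into the Si-H bond of a hydrosilane.

Counting bonds on the drawing is simple. Two bonds form, C6-Si3 and C6-H3, and one breaks, Si3-H3. The chlorine and the isobutyl group stay where they are drawn, on C6 and on Si3. For a chemist planning this step, two things are open: how high the barrier stands, and where on the path the transition state lies.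

Two conventions go with everything that comes next. The setting, unless another is named: electronic energy, B3LYP-D3(BJ)/def2-SVP, the gas phase, with a barrier measured from the complex of the two partners. By bond order is meant the Wiberg bond order in the IAO basis.

Now walk the path, watching the distances from C6 to Si3 and to H3, and the bond Si3-H3. 1% of the way along the stretch of the path in which the bonds change, the electronic energy at B3LYP-D3(BJ)/def2-SVP in the gas phase lies 4.0 kcal/mol above the complex of the two partners; C6-Si3 measures 2.93 Å (bond order 0.06), C6-H3 measures 2.27 Å (0.04), Si3-H3 measures 1.49 Å (0.87).

Where does the transition state lie? 65% of the stretch of the path in which the bonds change lies before the transition state.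

What do C6-Si3, C6-H3 and Si3-H3 look like at that top? 65% of the way along the stretch of the path in which the bonds change, the electronic energy at B3LYP-D3(BJ)/def2-SVP in the gas phase lies 11.1 kcal/mol above the complex of the two partners; C6-Si3 measures 2.22 Å (bond order 0.39), C6-H3 measures 1.73 Å (0.32), Si3-H3 measures 1.57 Å (0.58).

How far have the three bonds come there, as a group? The three forming and breaking bonds have made 39% of their change in bond order at the transition state, on average: by that measure (under 40% early, over 60% late) it is early; where it lies on the way, in per cent of the stretch, is another measure.

What does that climb cost? It comes out as an 11.1 kcal/mol barrier above the complex of the two partners, in electronic energy at B3LYP-D3(BJ)/def2-SVP in the gas phase. Beside it stands an 11.7 kcal/mol barrier above the complex of the two partners, in electronic energy at ωB97M-V/def2-TZVP//B3LYP-D3(BJ)/def2-SVP in the gas phase.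

Stay with C6-Si3, C6-H3 and Si3-H3 for the next point. 100% of the way along the stretch of the path in which the bonds change, the electronic energy at B3LYP-D3(BJ)/def2-SVP in the gas phase lies 19.6 kcal/mol below the complex of the two partners; C6-Si3 measures 2.00 Å (bond order 0.75), C6-H3 measures 1.13 Å (0.90), Si3-H3 measures 2.12 Å (0.04).

At 100% of that stretch the path is not yet at its end: the energy there lies 39.4 kcal/mol above the minimum at the product end of the path. The calculation gives a reaction energy that comes to -59.0 kcal/mol between the minima at the two ends of the path, in electronic energy at B3LYP-D3(BJ)/def2-SVP in the gas phase.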